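Take `CC(C)[C:6](C)=[C:2]=O.FC(F)(F)[CH:7]=[O:5]>>CC(C)[C@:6]1(C)[C:2](=O)[O:5][C@H:7]1C(F)(F)F` and name the bonds: C6-C7 and C2-O5 have to be made, C6-C2 drops to a single bond, and C7-O5 drops to a single bond. As drawn, from left to right, this step is a [2+2] cycloaddition of a ketene with a carbonyl compound to a beta-lactone.

What are you looking at on the left? The ketene `CC(C)[C:6](C)=[C:2]=O` is a chain of three atoms joined by two double bonds: C6, then C2, then an oxygen that carries no label. C2 bears no hydrogen and no substituent, just those two double bonds. C6 is the substituted end: it carries a methyl group and an isopropyl group.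

And the partner? `FC(F)(F)[CH:7]=[O:5]` is an aldehyde. Its carbonyl carbon, C7, bears one hydrogen and a trifluoromethyl group, and its carbonyl oxygen is O5.

Which atom bonds to which? Read it off the labels: the ketene's C6 bonds to the aldehyde carbon C7, and the ketene's central carbon C2 bonds to the aldehyde oxygen O5. Each molecule contributes two atoms, C6 and C2 from the ketene, C7 and O5 from the aldehyde. The unlabelled oxygen stays double-bonded to C2 on both sides of the arrow. The bonds to the methyl, isopropyl and trifluoromethyl groups, and the bond to the hydrogen on C7, stay as they are.

What is new in the product? `CC(C)[C@:6]1(C)[C:2](=O)[O:5][C@H:7]1C(F)(F)F` holds a four-membered ring of C6, C2, O5 and C7. C2 is now a carbonyl carbon with O5 as its ring oxygen, C6 is a quaternary carbon, and C7 bears O5 and C6 beside its hydrogen and its trifluoromethyl group. The drawing gives C6 and C7 each a defined configuration.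

Counted from the separated molecules; in this class two molecules meet at the saddle point; all at B3LYP-D3(BJ)/def2-SVP in the gas phase, the geometries and harmonic frequencies too. Zero-point energy is what a molecule's vibrations keep at absolute zero; a barrier takes in its change from starting point to saddle point. The barrier goes from 16.3 kcal/mol in electronic energy to 17.8 kcal/mol with zero-point energy: by +1.5 kcal/mol. 380 reactions counted for the class: a median correction of +1.6 kcal/mol, four in five between +1.2 kcal/mol and +1.9 kcal/mol. For a further reaction of the class: its electronic barrier plus 1.6 kcal/mol, margin 0.4 kcal/mol: enough in at least four of five counted reactions. 16.3 kcal/mol plus 1.6 kcal/mol makes 17.9 kcal/mol; computed: 17.8 kcal/mol; the gap, 0.1 kcal/mol, lies inside the margin.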